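The forecaster's first thought went to the chain of three nitrogen atoms and to its two ends. The reaction as drawn is `CC(C)[N-:1]/[N+:7](C)=[N:9]/C.C[CH:3]=[CH2:4]>>CC(C)[N:1]1[N:7](C)[N:9](C)[C@H:3](C)[CH2:4]1`. As drawn, from left to right, this step is a 1,3-dipolar cycloaddition of an azimine to an alkene. Partner A is `C/[N:9]=[N+:7](\C)[N-:1]C(C)C`, which bears N1, N7 and N9, and partner B is `[CH2:4]=[CH:3]C`, which bears C3 and C4. In partner A, N1 carries the isopropyl group and the formal negative charge. The middle atom N7 carries a methyl group and the formal positive charge, and it is joined to N1 by a single bond and to N9 by a double bond. N9 carries the remaining methyl group. In partner B, C3 bears the methyl group, and C4 is the unsubstituted methylene end. Two bonds form, N9-C3 and N1-C4, and they close a five-membered ring of N1, N7, N9, C3 and C4. In the drawn product, N9-N7 drops to a single bond, and C3-C4 drops to a single bond as well.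

The forecaster reasoned that a nitrogen dipole of this kind would lie high in energy relative to its ring product. It reasoned too that the gap between the frontier orbitals of the dipole and those of a simple alkene would be small. Propene was expected to be a weak partner electronically. The barrier was still expected to stay beneath that of a diene adding to an alkene. On the lengths, the forecaster reasoned that both new bonds would be carbon-nitrogen bonds of similar intrinsic strength. The forecaster argued that the anionic N1 would attack the unsubstituted C4 and that this bond would be the shorter of the two. The forecaster expected N9-C3 to stay longer because N9 would approach the carbon that bears the methyl group. Both bonds were expected to be long at the saddle point. The forecaster judged that neither the lengths nor the asynchrony would be extreme, and that the transition state would be central.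

The calculation now takes up these questions in turn. For everything that comes next, the level is ωB97M-V/def2-TZVP//B3LYP-D3(BJ)/def2-SVP in the gas phase, the energies are given in electronic energy and a barrier is counted from the separated molecules, unless something else is named. The transition state computed for this step is the endo one. How high is the climb? Part of the answer lies in what each partner pays to reach the shape of the saddle point, and in what the two then offer each other. The 19.7 kcal/mol of electronic energy to distort partner A, the 11.5 kcal/mol of electronic energy to distort partner B and the electronic interaction energy of -16.0 kcal/mol between them add up to the barrier of 15.2 kcal/mol in electronic energy above the separated molecules at B3LYP-D3(BJ)/def2-SVP in the gas phase. For the climb itself, the calculation arrives at a barrier of 20.0 kcal/mol at ωB97M-V/def2-TZVP//B3LYP-D3(BJ)/def2-SVP in the gas phase, in electronic energy, above the separated molecules. The blind forecast of 13.0 kcal/mol for the barrier in electronic energy above the separated molecules at ωB97M-V/def2-TZVP//B3LYP-D3(BJ)/def2-SVP in the gas phase proved 7.0 kcal/mol too low. The closed ring comes with a reaction energy of -35.6 kcal/mol at ωB97M-V/def2-TZVP//B3LYP-D3(BJ)/def2-SVP in the gas phase, in electronic energy, between the separate, relaxed molecules of the two sides.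

How long are the two new bonds at the saddle point? The optimised structure has an N9-C3 distance of 2.14 Å at the transition state. The forecast of 2.32 Å for N9-C3 proved 0.18 Å too long. The second new bond shows an N1-C4 distance of 2.13 Å. The forecast of 2.21 Å for N1-C4 proved 0.08 Å too long, which counts as a hit. For comparison, the ring reaches an N9-C3 distance of 1.47 Å at the product end of the path and an N1-C4 distance of 1.48 Å.

How far have the bonds come at that point? Bond orders are Wiberg bond orders in the IAO basis and charges are IAO charges, at B3LYP-D3(BJ)/def2-SVP. The two new bonds have a bond order of 0.40 for N9-C3 at the transition state and a bond order of 0.42 for N1-C4. The bonds already present in the partners stand with a bond order of 1.25 for N9-N7, a bond order of 1.48 for C3-C4 and a bond order of 1.27 for N7-N1. Between the partners the structure carries a net charge of 0.01 e on partner A at the transition state and a net charge of -0.01 e on partner B at the transition state. On average the two forming bonds stand at 41% of their change in bond order at the transition state. The balance of the two new bonds is expressed by a synchronicity of 0.98 at the transition state. The path runs in one stage, and along the path N1-C4 and N9-C3 change together. As to the place of the saddle point between the two ends of the path, the blind forecast that the transition state would be central holds: the saddle point is central.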